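Bonds to make and break, read off the drawing: `F[C:1](=[CH2:3])[CH:5]=[O:8].C1C[CH:6]=[CH:4]1>>F[C:1]1=[CH:5][O:8][C@@H:6]2CC[C@@H:4]2[CH2:3]1`. The step drawn here, read from left to right, is a hetero-Diels-Alder reaction of a heterodiene with an alkene. C3-C4 forms and O8-C6 forms, and these are the two new bonds of the product side. In the same step C3-C1, C5-O8 and C4-C6 each drop to a single bond, and C1-C5 rises to a double bond. The left side holds two molecules. One is a fluorinated acrolein, an aldehyde with its carbon C5 double-bonded to O8, and with C1 double-bonded to the methylene end C3. The other is cyclobutene, a four-membered ring whose double bond joins C4 and C6. The right side holds one bicyclic molecule: a new six-membered ring of C1, C5, O8, C6, C4 and C3, fused along C4-C6 to what is now a cyclobutane ring. C1 carries the fluorine, C5 the former aldehyde hydrogen and C3 two hydrogens. C4 and C6 carry one hydrogen each and are drawn as defined stereocentres in the product. The class is one in which two molecules become one; everything here is at B3LYP-D3(BJ)/def2-SVP in the gas phase, the geometries and harmonic frequencies too; each reaction energy is the difference between the separate, relaxed molecules of the two sides: what the product side has, less what the reactant side has. For this step the calculation gives a reaction energy of -35.8 kcal/mol in electronic energy and of -30.0 kcal/mol with zero-point energy: its correction is +5.8 kcal/mol. The correction is a change in zero-point energy, the energy that every vibration keeps even at absolute zero: two molecules end as one, so free motion has turned into further vibrations, and the product side holds more zero-point energy. Whatever the class, over 22,029 computed steps in which two molecules become one, the largest with 28 non-hydrogen atoms, the median of the corrections is +4.5 kcal/mol and four in five fall between +3.4 kcal/mol and +5.6 kcal/mol; without a class to go by, the estimate is the electronic reaction energy plus 4.5 kcal/mol, give or take 1.1 kcal/mol. That count is mostly of cycloadditions, though, and a whole class of any kind can lie outside its margin. Among 174 counted steps of this class the median correction is +5.3 kcal/mol; +4.9 kcal/mol to +6.0 kcal/mol holds four in five; this step lies inside that range. On a further step of the class the estimate of the reaction energy with zero-point energy is its electronic reaction energy plus 5.3 kcal/mol, give or take 0.7 kcal/mol, that range's farthest reach from its median; what the margin covers is the correction's spread, not the error of a reaction energy. Worked on this step, the rule by the count of molecules gives -31.3 kcal/mol; computed: -30.0 kcal/mol; 1.3 kcal/mol apart, outside the count's margin of 1.1 kcal/mol. The class's rule, worked likewise: -35.8 kcal/mol plus 5.3 kcal/mol gives -30.5 kcal/mol, 0.5 kcal/mol from the computed -30.0 kcal/mol, inside the class's margin of 0.7 kcal/mol; of the two the class's rule lands nearer.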